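Question: what can be said about the barrier of this rearrangement before anything is computed for this molecule, and how does that compare with the calculation?

What can be said in advance begins with the drawings. The reactant is `[H]/N=[C:9](/N)[N@@H+:2](CC)[O-:8]`, the product `[H]/N=[C:9](/N)[O:8][NH:2]CC`. In the reactant, the nitrogen N2 carries a formal positive charge and four substituents: a hydrogen, an ethyl group, the oxygen O8 with its formal negative charge, and the carbon C9. The carbon C9 in turn holds an imine nitrogen and an amino group. In the product, C9 is attached to O8, the nitrogen-oxygen link is still there, and both formal charges are gone. Two bonds change: C9-O8 forms, and N2-C9 breaks. C9 moves from N2 to the neighbouring O8, so the reacting atoms N2, O8 and C9 form a ring of three atoms at the transition state.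

With the bond changes known, the reaction can be placed among others. What do the members share?

The members of the class share this much: C9-O8 forms, and N2-C9 breaks, from one reactant molecule, in the RGD1 data set, computed anew at B3LYP-D3(BJ)/def2-SVP. Nothing else is shared by rule. The numbers of the class are counted over the 47 reactions of this class from the RGD1 data set that we have computed anew, each with a path of our own that joins its two ends.

How much trust does such a card deserve? An energy is now needed, and the convention is this: unless something else is named, an energy here is an electronic energy at ωB97M-V/def2-TZVP on geometries from B3LYP-D3(BJ)/def2-SVP in the gas phase, and a barrier is counted from the minimum at the reactant end of the path. Tested on its own members, the card shows a mean absolute error of 8.0 kcal/mol for the card's own estimate of the barrier in electronic energy (the median of the other members), each member left out in turn. As a count of close hits, for 15% of the members the left-out estimate lies within two kcal/mol of the calculated barrier.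

Where does the class lie? The anchor is a median barrier of the class of 27.2 kcal/mol in electronic energy above the minimum at the reactant end of the path. Toward the upper end of the spread stands a 90th-percentile barrier of the class of 35.3 kcal/mol. For the energy change from end to end, the card has a median reaction energy of the class of -24.0 kcal/mol in electronic energy.

What does this give for the present molecule? Here the class card's estimate of 27.5 kcal/mol for the barrier in electronic energy above the minimum at the reactant end of the path at ωB97M-V/def2-TZVP//B3LYP-D3(BJ)/def2-SVP in the gas phase, made without this reaction, came out 0.9 kcal/mol too high.

Now the molecule's own path. The calculation finds a barrier of 26.6 kcal/mol in electronic energy above the minimum at the reactant end of the path at ωB97M-V/def2-TZVP//B3LYP-D3(BJ)/def2-SVP in the gas phase. From one end of the path to the other it has a reaction energy of -21.3 kcal/mol in electronic energy between the minima at the two ends of the path at ωB97M-V/def2-TZVP//B3LYP-D3(BJ)/def2-SVP in the gas phase. As for the place of the top on the path, the saddle point is early.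

How do the two changing bonds stand at that point? For the words on progress, bond orders are Wiberg bond orders in the IAO basis, at B3LYP-D3(BJ)/def2-SVP. By that measure, at the transition state, C9-O8 is further along than N2-C9.

The lengths remain. For the breaking bond, the spread on the card runs from a 10th-percentile N2-C9 length of 1.53 Å at the transition states of the class to a 90th-percentile N2-C9 length of 1.99 Å. For the forming bond, the class card's estimate of 1.71 Å for C9-O8 at the transition state, made without this reaction, came out 0.04 Å too long. For the breaking bond, the class card's estimate of 1.59 Å for N2-C9 at the transition state, made without this reaction, came out exactly right. The optimised saddle point of this reaction itself has C9-O8 at 1.67 Å and N2-C9 at 1.59 Å at the transition state.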